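`F[C:3]1=[CH:5][CH:7]=[CH:2][C@H:8]1[SiH3:6]>>F[C:3]1([SiH3:6])[CH:5]=[CH:7][CH:2]=[CH:8]1`

`C[Si](C)(C)[C:3]1=[CH:5][CH:7]=[CH:2][C@@H:8]1[SiH3:6]>>C[Si](C)(C)[C:3]1([SiH3:6])[CH:5]=[CH:7][CH:2]=[CH:8]1`

The pair shown is made of two reactions of a single class: from left to right as drawn, a [1,5]-sigmatropic shift of a silyl group around a cyclopentadiene ring each time.

The single change between the two structures is the group on C3: a fluorine atom in the fluoro member, a trimethylsilyl group in the trimethylsilyl member. On the left-hand side of each reaction stands a cyclopentadiene ring whose saturated carbon is C8, which bears one hydrogen and, through Si6, the silyl group. On the right-hand side stands a cyclopentadiene ring of the same carbon atoms whose saturated carbon is C3, which bears the silyl group as well as the changed group, while C8 carries its hydrogen alone. In both members, the right-hand side has the bond Si6-C3, which the left-hand side lacks, and Si6-C8 is gone. Within the ring, C3-C5 drops to a single bond and C7-C2 drops to a single bond; C5-C7 rises to a double bond and C8-C2 rises to a double bond. The changed group stands on an atom whose bonds change, on both sides: on the left-hand side C3 is the ring neighbour of C8, the carbon whose bond to silicon breaks, and on the right-hand side C3 is the carbon bonded to Si6.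

The reaction energies compared are electronic ones, from the single level B3LYP-D3(BJ)/def2-SVP; for both members the reaction energy is taken between the reactant and the product, each at its lowest located minimum, right-hand side less left-hand side; the four numbers rest on the structures optimised in the gas phase; reaction energies are ranked with their signs, the more negative being the lower, and not ranked at 1.0 kcal/mol or less apart.

The fluoro member has a reaction energy of 9.3 kcal/mol in the gas phase, the trimethylsilyl member one of -3.8 kcal/mol; the two differ by 13.1 kcal/mol, with the trimethylsilyl member the lower.

The fluoro member's reaction energy in a conductor-like polarizable continuum model of toluene amounts to 9.2 kcal/mol, the trimethylsilyl member's to -3.8 kcal/mol: a difference of 13.0 kcal/mol, and the trimethylsilyl member lies lower.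

The trimethylsilyl member's reaction energy less the fluoro member's equals the energy of an exchange on paper, in which the trimethylsilyl member's reaction runs forwards and the fluoro member's backwards.

The step from the gas phase to the conductor-like model of toluene changes the reaction energy of the fluoro member by -0.1 kcal/mol and that of the trimethylsilyl member by 0.0 kcal/mol; with its sign, the difference is -13.1 kcal/mol before and -13.0 kcal/mol after the change, 0.1 kcal/mol apart.

The count for this class covers 127 pairs built from 106 reactions: by size, reaction energies shift by 0.1 kcal/mol in the median and differences change by 0.2 kcal/mol; eight in ten differences change by no more than 0.3 kcal/mol; for the 108 pairs that can be ranked in the gas phase, the ranking in the conductor-like model of toluene is the same in 105, reversed in none and too close to call in 3; this pair was itself counted.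

Looking ahead to the next pair of this class, carry the difference in the gas phase over unchanged; eight times out of ten the difference in the conductor-like model of toluene lies within 0.3 kcal/mol of that; the lower member stays the lower in 105 of 108 pairs that can be ranked; here the difference is no steadier than a single reaction energy, whose median shift is 0.1 kcal/mol against 0.2 kcal/mol; the accuracy of the continuum model is not what these counts test.

In this pair the difference changes by 0.1 kcal/mol, within the rule's 0.3 kcal/mol; the trimethylsilyl member stays the lower member, in the gas phase and in the conductor-like model of toluene.

How often such an estimate holds was counted on some computed cases of the class; for further cases it may hold less often.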